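How high is the barrier for the step `Fc1ccccc1/[CH:4]=[CH:8]/[O:6][CH2:9][C:2]#[CH:7]>>Fc1ccccc1[C@@H:4]([CH:7]=[C:2]=[CH2:9])[CH:8]=[O:6]`, and what does its transition state look like?

Let us take that slowly, the way the forecaster did. On seeing the structures, the forecaster thought of one concerted shift around a cyclic array of atoms. The step drawn here, read from left to right, is a propargyl Claisen-type [3,3]-sigmatropic rearrangement to an allene.

Before any energy, read the left-hand side atom by atom. C4 carries the fluorophenyl ring and is double-bonded to C8. C8 is joined to O6, O6 is joined to the methylene carbon C9, and C9 is joined to C2, which is triple-bonded to C7. Now compare the right-hand side. C4-C7 forms and O6-C9 breaks. C8-O6 rises to a double bond, and C4-C8 drops to a single bond. C9-C2 rises to a double bond, and C2-C7 stands as a double bond in the product.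

From there the forecaster reasoned that the alkyne would make this step somewhat harder than its all-alkene parent. It thought that the terminal carbon of a triple bond would be a poorer acceptor. The fluorophenyl group was expected to stabilize the reactant slightly by conjugation with the vinyl ether. The forecaster reasoned that the same group would also stabilize the partial radical or cationic character developing at C4, and it judged that the two effects would roughly cancel. The forecaster concluded that the barrier should lie within thermal reach.

For the geometry, the forecaster pictured O6-C9 stretched beyond its normal single-bond length and C4-C7 still long. The forecaster judged how far each bond should have come, and it reasoned that forming the aldehyde should release plenty of energy, mistaking it for a conjugated one, though the saturated C4 separates the carbonyl from both the ring and the allene. The forecaster concluded that the transition state should sit in the middle of the path.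

Now let us turn to the calculation, and begin with its terms: the level is ωB97M-V/def2-TZVP//B3LYP-D3(BJ)/def2-SVP in the gas phase and the energies are given in electronic energy, unless something else is named; a barrier is counted from the reactant at its lowest located minimum. For the overall step, the calculation has a reaction energy of -19.6 kcal/mol in electronic energy between the separate, relaxed molecules of the two sides at ωB97M-V/def2-TZVP//B3LYP-D3(BJ)/def2-SVP in the gas phase.

What lies on the way there? The path has a single stage. With the saddle point and the minima on both sides kept as optimised at B3LYP-D3(BJ)/def2-SVP, the barrier in electronic energy above the reactant at its lowest located minimum in the gas phase comes to 27.3 kcal/mol at B3LYP-D3(BJ)/def2-SVP, 28.0 kcal/mol at B3LYP/6-31G(d), 32.8 kcal/mol at M06-2X/def2-TZVP, 31.7 kcal/mol at ωB97X-D/def2-TZVP and 31.3 kcal/mol at ωB97M-V/def2-TZVP. The blind forecast of 28.0 kcal/mol for the barrier in electronic energy above the reactant at its lowest located minimum at ωB97M-V/def2-TZVP//B3LYP-D3(BJ)/def2-SVP in the gas phase was 3.3 kcal/mol too low.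

You may ask what a surrounding continuum does to that climb. For the polar medium, going from the gas phase to the SMD (solvation model based on density) continuum model of acetonitrile at B3LYP-D3(BJ)/def2-SVP, in electronic energy, moves the barrier, counted from the reactant at its lowest located minimum, by 0.5 kcal/mol, which counts as about the same. For the nonpolar one, going from the gas phase to the SMD (solvation model based on density) continuum model of toluene at B3LYP-D3(BJ)/def2-SVP, in electronic energy, moves the barrier, counted from the reactant at its lowest located minimum, by 0.0 kcal/mol, which counts as about the same.

Next, take the two bonds drawn as changing, one at a time. The new carbon-carbon bond stands in the product with C4-C7 at 1.52 Å at the product end of the path, and the saddle point has C4-C7 at 2.24 Å at the transition state. The forecast of 2.25 Å for C4-C7 was 0.01 Å too long, which counts as a hit. The carbon-oxygen bond is present in the reactant with O6-C9 at 1.42 Å at the reactant end of the path, and the optimised saddle point has O6-C9 at 1.84 Å at the transition state. The forecast of 1.95 Å for O6-C9 was 0.11 Å too long, which counts as a hit.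

Lengths alone leave one question open, which is how far along the path this structure stands. To read that, we need one more convention: bond orders are Wiberg bond orders in the IAO basis and charges are IAO charges, at B3LYP-D3(BJ)/def2-SVP. Around the ring, the saddle point carries a C8-O6 bond order of 1.39 at the transition state and a C9-C2 bond order of 1.37. Beside these stand a C4-C8 bond order of 1.44 and a C2-C7 bond order of 2.46. On the atoms of the breaking bond, the calculation pairs O6 with a charge of -0.31 e at the reactant end of the path with O6 with a charge of -0.39 e at the transition state, and it pairs C9 with a charge of -0.05 e at the reactant end of the path with C9 with a charge of -0.12 e at the transition state.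

Finally, look at the two bonds that matter for the position on the path. The saddle point has a C4-C7 bond order of 0.30 and an O6-C9 bond order of 0.49. C4-C7 has covered 30% of the way to its product bond order, and O6-C9 has covered 48% of the way to its product bond order. The two forming and breaking bonds have made 39% of their change in bond order on average. The blind forecast that the transition state would be central does not hold: this is an early transition state.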